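What happens when these two molecules meet in `C[S:3]CC1OCCO1.COC[CH2:4][Br:6]>>COC[CH2:4][S@+:3](C)CC1OCCO1.[Br-:6]`, and how high is the climb?

A forecaster who sees only these structures would think at once of S3 attacking C4 from the side opposite Br6, and would picture the bromine leaving as bromide. The step drawn here, read from left to right, is a bimolecular alkylation of a sulfide by an alkyl halide to a sulfonium salt. Partner A is `C[S:3]CC1OCCO1`, which bears S3, and partner B is `COC[CH2:4][Br:6]`, which bears C4 and Br6.

Let us read the two molecules slowly before going on. Partner A holds a five-membered ring with two oxygen atoms. That ring hangs on a methylene at S3, and S3 also carries a methyl group. In partner B, C4 is a methylene bonded to Br6 and to a second methylene, which bears a methoxy group.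

Now follow the forecaster's reasoning from there. The forecaster reasoned that the surrounding medium should ease the climb of neutral molecules toward charged products. It also expected a cost to remain for making a sulfonium centre from a weakly nucleophilic sulfide. The forecaster judged that the ring oxygens should make S3 a slightly weaker nucleophile. The forecaster thought that the open primary carbon C4 should keep the barrier in the usual range for primary bromides attacked by sulfur. For the geometry, the forecaster reasoned that both partial bonds should be long, since it pictured sulfur as large and polarizable. It expected S3-C4 and C4-Br6 to be alike in length at the transition state. It also expected the bond order to be shared about equally, and it judged the transition state central. The forecaster guessed a figure for the barrier and a figure for each length.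

Now let us leave the forecast and turn to the calculation, beginning with the saddle point itself. It has a single imaginary frequency of 379i cm-1, and the optimised structure shows an angle S3-C4-Br6 of 161° at the transition state. Along the path the bonds change in one stage.

Take the forming bond next. Its path ends at an S3-C4 distance of 1.83 Å at the product end of the path, and the saddle point has an S3-C4 distance of 2.52 Å at the transition state. The forecast of 2.45 Å for S3-C4 is 0.07 Å shorter than the calculated value and counts as a hit.

The breaking bond begins with a C4-Br6 distance of 1.99 Å at the reactant end of the path, and the saddle point has a C4-Br6 distance of 2.56 Å at the transition state. The forecast of 2.45 Å for C4-Br6 is 0.11 Å shorter than the calculated value and counts as a hit.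

You may then ask how far each bond has come. For that question, the charges are IAO charges and the bond orders are of Wiberg's kind, in the IAO basis, at B3LYP-D3(BJ)/ma-def2-SVP (with p functions on hydrogen). The saddle point carries an S3-C4 bond order of 0.37 at the transition state and a C4-Br6 bond order of 0.44. S3-C4 has made 39% of its change in bond order, and C4-Br6 has made 55% of its change in bond order. On average the two forming and breaking bonds stand at 47% of their change in bond order, and the calculation adds a synchronicity of 0.83 at the transition state. The blind forecast that the transition state would be central holds: the saddle point is central.

The bromine has its part in this too: the path opens with Br6 with a charge of -0.13 e at the reactant end of the path, and the saddle point has Br6 with a charge of -0.65 e at the transition state.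

Which orbitals face each other as the partners meet? The gap from the HOMO of partner A to the LUMO of partner B at B3LYP-D3(BJ)/ma-def2-SVP (with p functions on hydrogen), 5.8 eV, is smaller than the gap from the HOMO of partner B to the LUMO of partner A at B3LYP-D3(BJ)/ma-def2-SVP (with p functions on hydrogen), 7.6 eV.

That leaves your question about the climb. For the energies, what follows is electronic energy at B3LYP-D3(BJ)/def2-TZVP on geometries from B3LYP-D3(BJ)/ma-def2-SVP (with p functions on hydrogen) in a conductor-like polarizable continuum model of acetonitrile wherever nothing else is named, with each barrier counted from the separated molecules; the geometries were optimised in that medium too. The step as a whole comes with a -8.5 kcal/mol reaction energy in electronic energy between the separate, relaxed molecules of the two sides at B3LYP-D3(BJ)/def2-TZVP//B3LYP-D3(BJ)/ma-def2-SVP (with p functions on hydrogen) in a conductor-like polarizable continuum model of acetonitrile. Next, look at what each partner pays to reach the saddle point. The electronic distortion energy of partner B at B3LYP-D3(BJ)/ma-def2-SVP (with p functions on hydrogen) in a conductor-like polarizable continuum model of acetonitrile, 23.6 kcal/mol, is larger than that of partner A, 2.9 kcal/mol. The 2.9 kcal/mol of electronic energy to distort partner A, the 23.6 kcal/mol of electronic energy to distort partner B and the electronic interaction energy of -13.9 kcal/mol between them add up to the barrier of 12.6 kcal/mol in electronic energy above the separated molecules at B3LYP-D3(BJ)/ma-def2-SVP (with p functions on hydrogen) in a conductor-like polarizable continuum model of acetonitrile. The height of the climb, then, is a 13.2 kcal/mol barrier in electronic energy above the separated molecules at B3LYP-D3(BJ)/def2-TZVP//B3LYP-D3(BJ)/ma-def2-SVP (with p functions on hydrogen) in a conductor-like polarizable continuum model of acetonitrile. The blind forecast of 22.0 kcal/mol for the barrier in electronic energy above the separated molecules at B3LYP-D3(BJ)/def2-TZVP//B3LYP-D3(BJ)/ma-def2-SVP (with p functions on hydrogen) in a conductor-like polarizable continuum model of acetonitrile lies 8.8 kcal/mol over the calculated value.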